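Start with what the drawing itself shows: `C[C:4](=[NH:1])[O:5][CH2:3]/[CH:6]=[CH:2]/c1cccc(Cl)c1>>C[C:4]([NH:1][C@@H:2](c1cccc(Cl)c1)[CH:6]=[CH2:3])=[O:5]`. On the left, C4 carries a methyl group and is bonded to both N1 and O5. C2 carries an aryl ring with a chlorine meta to the chain, and C3 is a methylene end bound to O5. Which bonds have to change? N1-C2 forms and O5-C3 breaks in the same step. C6-C2 drops to a single bond, and C3-C6 rises to a double bond. N1-C4 drops to a single bond, and C4-O5 rises to a double bond.

As drawn, from left to right, this step is a [3,3]-sigmatropic rearrangement of an allylic imidate to an amide (the Overman type).

In the calculation the reacting atoms form a ring of six atoms at the transition state, a chair.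

What should all this cost? The forecaster assumed that no charged intermediates would appear. It reasoned that the barrier would depend mainly on bending the chain into the ring and on partly giving up pi bonding. It thought the aryl ring on C2 would stabilize the transition state. And where should the step end? The forecaster judged that losing the conjugation of the alkene with the aryl ring would cost some driving force, and that the change from imidate to amide would more than repay it. It concluded that the step would run clearly downhill.

A sceptic first asks what is being counted: unless something else is named, an energy here is an electronic energy at ωB97M-V/def2-TZVP on geometries from B3LYP-D3(BJ)/def2-SVP in the gas phase and a barrier is counted from the reactant at its lowest located minimum. How high is the saddle point, then? The calculation arrives at a barrier of 41.5 kcal/mol in electronic energy above the reactant at its lowest located minimum at ωB97M-V/def2-TZVP//B3LYP-D3(BJ)/def2-SVP in the gas phase. On the height of the climb, the blind forecast of 27.0 kcal/mol for the barrier in electronic energy above the reactant at its lowest located minimum at ωB97M-V/def2-TZVP//B3LYP-D3(BJ)/def2-SVP in the gas phase came out 14.5 kcal/mol too low.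

Is that the barrier, or one version of it? Adding zero-point energy brings a barrier of 39.9 kcal/mol in electronic energy with zero-point energy above the reactant at its lowest located minimum at ωB97M-V/def2-TZVP//B3LYP-D3(BJ)/def2-SVP in the gas phase. Enthalpy is the next kind, with a barrier of 39.5 kcal/mol in enthalpy above the reactant at its lowest located minimum at ωB97M-V/def2-TZVP//B3LYP-D3(BJ)/def2-SVP in the gas phase. The free energy of activation is the free-energy difference between the saddle point and the reactant, the quantity that enters a rate expression. Here the harmonic treatment yields a barrier of 41.1 kcal/mol in free energy (harmonic, 1 atm) above the reactant at its lowest located minimum at ωB97M-V/def2-TZVP//B3LYP-D3(BJ)/def2-SVP in the gas phase. What of the low modes? Their treatment gives a barrier of 40.6 kcal/mol in free energy (low modes after Grimme, 1 atm) above the reactant at its lowest located minimum at ωB97M-V/def2-TZVP//B3LYP-D3(BJ)/def2-SVP in the gas phase. And the standard state? The other state brings a barrier of 41.1 kcal/mol in free energy (harmonic, 1 M) above the reactant at its lowest located minimum at ωB97M-V/def2-TZVP//B3LYP-D3(BJ)/def2-SVP in the gas phase, and with the low modes treated it shows a barrier of 40.6 kcal/mol in free energy (low modes after Grimme, 1 M) above the reactant at its lowest located minimum at ωB97M-V/def2-TZVP//B3LYP-D3(BJ)/def2-SVP in the gas phase.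

From where is the climb counted? Every barrier so far starts at the reactant at its lowest located minimum. The minimum at the reactant end of the path is a starting point of its own, and the count from it gives a barrier of 41.5 kcal/mol in electronic energy above the minimum at the reactant end of the path at ωB97M-V/def2-TZVP//B3LYP-D3(BJ)/def2-SVP in the gas phase.

Where does the step lead?

The step shows a reaction energy that comes to -10.6 kcal/mol in electronic energy between the minima at the two ends of the path at ωB97M-V/def2-TZVP//B3LYP-D3(BJ)/def2-SVP in the gas phase. It also shows a reaction energy that comes to -11.4 kcal/mol in electronic energy between the minima at the two ends of the path at B3LYP-D3(BJ)/def2-SVP in the gas phase. The calculation lands on a reaction energy that comes to -14.0 kcal/mol in electronic energy between the reactant and the product, each at its lowest located minimum at ωB97M-V/def2-TZVP//B3LYP-D3(BJ)/def2-SVP in the gas phase. The blind forecast of -16.0 kcal/mol for the reaction energy in electronic energy between the reactant and the product, each at its lowest located minimum at ωB97M-V/def2-TZVP//B3LYP-D3(BJ)/def2-SVP in the gas phase came out 2.0 kcal/mol too low, which counts as a hit.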